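`COC(OC)[C:3]1=[CH:4][C@@H:6](C)[N:2]=[N:5][CH2:1]1>>COC(OC)[C:3](/[CH:4]=[CH:6]\C)=[CH2:1].[N:2]#[N:5]`

`CC(=O)OC[C:3]1=[CH:4][C@H:6](C)[N:2]=[N:5][CH2:1]1>>CC(=O)OC[C:3](/[CH:4]=[CH:6]\C)=[CH2:1].[N:2]#[N:5]`

Taken from left to right as drawn, the one reaction is a retro-Diels-Alder loss of dinitrogen from a 3,6-dihydropyridazine to a diene and so is the other.

Both left-hand sides hold the same six-membered ring, closed through the bonds C3-C1, C4-C3, C6-C4, C6-N2, N5-N2 and C1-N5; C4-C3 and N5-N2 are drawn double, and C6 bears a methyl group. Both right-hand sides hold two separate molecules: an open-chain diene with the carbon sequence C1, C3, C4, C6, and dinitrogen, made of N2 and N5. Between the two sides, C6-N2 and C1-N5 break, and the ring is gone. No bond joins a new pair of atoms. C6-C4 rises to a double bond, C3-C1 rises to a double bond, and C4-C3 drops to a single bond. N5-N2 is a triple bond on the right-hand side. The dimethoxymethyl member has a dimethoxymethyl group on C3, joined through a carbon that bears two methoxy groups. The acetoxymethyl member has an acetoxymethyl group on C3, joined through a methylene carbon that bears the ester oxygen. On the left-hand side this group stands on a ring atom next to C1, which loses its bond to N5. On the right-hand side it stands on the diene's inner carbon C3, between C1 and C4.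

Only the level changes; the reaction energies stay electronic and in the gas phase; reactants and products keep the structures optimised at B3LYP-D3(BJ)/def2-SVP, at whichever level their energy is computed; one definition serves both members: right-hand side less left-hand side, taken between the separate, relaxed molecules of the two sides; a difference of 1.0 kcal/mol or less is too close to call; above that, the lower reaction energy is the more negative or less positive one. The dimethoxymethyl member's reaction energy at B3LYP-D3(BJ)/def2-SVP amounts to -28.3 kcal/mol, the acetoxymethyl member's to -28.4 kcal/mol; neither is named as the lower, since 0.1 kcal/mol is too close to call. At ωB97M-V/def2-TZVP the reaction energy of the dimethoxymethyl member is -33.1 kcal/mol and that of the acetoxymethyl member -31.9 kcal/mol; the difference comes to 1.2 kcal/mol, and the lower value belongs to the dimethoxymethyl member. Run the acetoxymethyl member's reaction forwards and the dimethoxymethyl member's backwards, on paper: the energy of that exchange is the acetoxymethyl member's reaction energy less the dimethoxymethyl member's. Putting ωB97M-V/def2-TZVP in place of B3LYP-D3(BJ)/def2-SVP shifts the dimethoxymethyl member's reaction energy by -4.8 kcal/mol and the acetoxymethyl member's by -3.5 kcal/mol; that takes the difference from -0.1 kcal/mol to +1.2 kcal/mol: a change of 1.3 kcal/mol. For this class the count runs over 315 pairs, which draw on 253 reactions: a pair's difference changes by a median of 0.5 kcal/mol, against 4.5 kcal/mol for a reaction energy alone, both as sizes; in eight pairs out of ten the change is 1.2 kcal/mol or less; a lower member is named at B3LYP-D3(BJ)/def2-SVP in 240 pairs; at ωB97M-V/def2-TZVP that member stays lower in 201, gives way in none, and the call is too close in 39; this pair was itself counted. If the pair is a new one of this class, the difference at B3LYP-D3(BJ)/def2-SVP is kept as the estimate at ωB97M-V/def2-TZVP, with 1.2 kcal/mol either way covering eight cases out of ten; of the 240 ranked pairs the ranking survives in 201; single reaction energies are shifted at least twice as much, 4.5 kcal/mol against 0.5 kcal/mol in the median; what is measured is the change of level, not the error of either level. In this pair the difference changes by 1.3 kcal/mol, outside the rule's 1.2 kcal/mol; the call is too close at B3LYP-D3(BJ)/def2-SVP; at ωB97M-V/def2-TZVP the lower reaction energy belongs to the dimethoxymethyl member.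

How often such an estimate holds was counted on some computed cases of the class; for further cases it may hold less often.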